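The step as drawn is `O=[C:8]=[CH:1]Cl.CC(C)[CH:5]=[O:4]>>CC(C)[C@@H:5]1[C@@H:1](Cl)[C:8](=O)[O:4]1`. Chlorine sits on C1 of chloroketene, `O=[C:8]=[CH:1]Cl`, and C1 is doubly bonded to C8, the central carbon of the ketene unit. An isopropyl group and a hydrogen sit on C5 of the aldehyde, `CC(C)[CH:5]=[O:4]`; C5 is the aldehyde carbon, doubly bonded to O4. The step drawn here, read from left to right, is a [2+2] cycloaddition of a ketene with a carbonyl compound to a beta-lactone. The product, `CC(C)[C@H:5]1[O:4][C:8](=O)[C@@H:1]1Cl`, is a single molecule with a four-membered ring. Two bonds are new on the product side: C1-C5 joins the chlorine-bearing carbon to the aldehyde carbon, and C8-O4 joins the central ketene carbon to the aldehyde oxygen. C1-C8 drops to a single bond, and C5-O4 drops to a single bond. On the product side C8 is the carbonyl carbon of the ring and O4 is the ring oxygen. The chlorine and the isopropyl group stand on neighbouring ring carbons, C1 and C5, and each of these two atoms is a stereocentre drawn with a defined configuration.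

The geometries, the harmonic frequencies and the energies all come from one level, B3LYP-D3(BJ)/def2-SVP in the gas phase; a reaction energy here is the product side's energy less the reactant side's, taken between the separate, relaxed molecules of the two sides; in this class two molecules become one; 298.15 K, every species an ideal gas at 1 atm. In electronic energy the reaction energy is -38.1 kcal/mol, in free energy -20.0 kcal/mol: this step's correction comes to +18.1 kcal/mol. Two molecules end as one, so free motion has turned into vibration: the entropy term alone comes to +14.5 kcal/mol; beside the entropy term stands +3.6 kcal/mol of zero-point energy and thermal enthalpy. Whatever the class, over 22,021 computed steps in which two molecules become one, the largest with 28 non-hydrogen atoms, the median correction is +18.1 kcal/mol, four in five from +16.1 kcal/mol to +19.7 kcal/mol; so a step of no known class is estimated by its electronic reaction energy plus 18.1 kcal/mol, with 2.0 kcal/mol as the margin. That count is mostly of cycloadditions, though, and a whole class of any kind can lie outside its margin, often at about 15 kcal/mol. Narrowed to this class (383 counted steps) the median correction is +18.2 kcal/mol and four in five fall between +17.1 kcal/mol and +19.0 kcal/mol; this step's own correction lies inside that range. On a further step of the class the estimate of the reaction energy in free energy is its electronic reaction energy plus 18.2 kcal/mol, give or take 1.1 kcal/mol, as far as that range reaches from the median; neither margin says how accurate a reaction energy is at this level: each measures the spread of the correction. For this step the coarser estimate, -20.0 kcal/mol, meets the computed value to the tenth. The class's rule, worked likewise: -38.1 kcal/mol plus 18.2 kcal/mol gives -19.9 kcal/mol, 0.1 kcal/mol from the computed -20.0 kcal/mol, inside the class's margin of 1.1 kcal/mol; here the coarser rule comes nearer.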